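In `C[BH-:3](C)[N+:7](C1CCC1)=[CH2:6]>>C[B:3](C)[N:7](C1CCC1)[CH3:6]`, H3-C6 has to be made and B3-H3 has to be broken: the hydrogen H3 leaves boron B3 and lands on carbon C6, two bonds away from B3 through N7. The starting material is a single molecule: dimethylborane held through B3 on the nitrogen N7 of an imine of formaldehyde. As drawn, B3 carries two methyl groups, the hydrogen H3 and N7, and it bears the formal negative charge. N7 bears the formal positive charge and carries B3, a cyclobutyl group joined through one carbon of its four-membered ring, and the methylene end C6 by a double bond. C6 has nothing on it but its two hydrogens and N7. In the product, C6-N7 drops to a single bond and C6 is a methyl group with the former H3 as its third hydrogen, while B3 bears only its methyl groups and N7, and the formal charges are gone.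

Of this reaction's class 37 reactions are computed by us and summarised on a card (the numbers of one class's reactions, counted together); each is, as drawn, a hydride shift from boron to carbon in the Lewis adduct of a borane and an imine; these reactions all start from the adduct of borane or dimethylborane and an imine of formaldehyde, and have their barrier counted from that adduct, not from the free reactants. At ωB97M-V/def2-TZVP//B3LYP-D3(BJ)/def2-SVP in the gas phase, all energies are electronic; a barrier counts from the minimum at the reactant end of the path. On the card the middle eight tenths of the barriers run from 22.3 kcal/mol to 27.5 kcal/mol, around a median of 25.5 kcal/mol. On its own members, one left out at a time, the card's estimate errs by 1.9 kcal/mol on the mean and stays within two kcal/mol for 68% of them. For this reaction, left out of the count, the card says 25.4 kcal/mol. Calculated, this reaction's barrier is 26.8 kcal/mol. Held against the range that eight in ten of the card's barriers fill, this barrier lies inside it. The estimate is 1.4 kcal/mol too low; this miss is smaller than the card's mean error, 1.9 kcal/mol. At the saddle point, H3-C6 spans 1.89 Å to 2.07 Å over the card's middle eight tenths, is estimated at 1.96 Å and calculated at 1.92 Å; B3-H3 spans 1.25 Å to 1.27 Å over the card's middle eight tenths, is estimated at 1.26 Å and calculated at 1.27 Å.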